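A: Take the step as drawn: `C[SiH2:2][CH2:8]/[CH:7]=[CH:9]/C1OCCO1>>C[SiH2:2][C@H:9](C1OCCO1)[CH:7]=[CH2:8]`. On the left, Si2 carries a methyl group and two hydrogens and is bonded to the methylene carbon C8. C8 is joined to C7, and C7 is double-bonded to C9. C9 carries a hydrogen and a ring substituent. That substituent is a five-membered ring with two oxygens.

B: And what has to change?

A: Si2-C9 forms and Si2-C8 breaks. C8-C7 rises to a double bond, and C7-C9 drops to a single bond. The step drawn here, read from left to right, is a 1,3-silyl shift of an allylsilane.

B: How long are the two silicon-carbon bonds at the saddle point?

A: The ends of the path give the scale, with Si2-C8 at 1.91 Å at the reactant end of the path and Si2-C9 at 1.92 Å at the product end of the path. The optimised saddle point has 2.37 Å for Si2-C9 and 2.33 Å for Si2-C8 at the transition state.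

B: How far has each of them come?

A: By bond order is meant the Wiberg bond order in the IAO basis, by charge the IAO charge, at B3LYP-D3(BJ)/def2-SVP. The calculation finds an Si2-C9 bond order of 0.24 at the transition state beside an Si2-C8 bond order of 0.26. Si2-C9 has covered 26% of the way to its product bond order, and Si2-C8 has covered 73% of the way to its product bond order. At the transition state, Si2-C9 is less advanced than Si2-C8.

B: Where does that place the saddle point between the two ends?

A: On average the two forming and breaking bonds stand at 49% of their change in bond order at the transition state, and the transition state is central. The path has a single stage.

B: Which way does charge move between Si2 and C9 on the way there?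

A: Si2 carries 0.80 e on Si2 at the reactant end of the path and 0.91 e on Si2 at the transition state. C9 carries -0.18 e on C9 at the reactant end of the path and -0.31 e on C9 at the transition state.

B: How high is the barrier?

A: What follows is electronic energy at ωB97M-V/def2-TZVP on geometries from B3LYP-D3(BJ)/def2-SVP in the gas phase wherever nothing else is named, with each barrier counted from the reactant at its lowest located minimum. For this step the calculation gives a barrier in electronic energy above the reactant at its lowest located minimum at ωB97M-V/def2-TZVP//B3LYP-D3(BJ)/def2-SVP in the gas phase that comes to 49.1 kcal/mol.

B: And where does the step end?

A: It ends with a 0.0 kcal/mol reaction energy in electronic energy between the separate, relaxed molecules of the two sides at ωB97M-V/def2-TZVP//B3LYP-D3(BJ)/def2-SVP in the gas phase.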